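`C=[CH:8]O.O=[C:9]=[N:6]O`

Four atoms make the ring where everything changes: C8, H8, N6 and C9, closed at the saddle point. I start from the drawn structures. One partner is `C=[CH:8]O`. C8 carries the hydroxyl group and H8. The other is `O=[C:9]=[N:6]O`. C9 sits between an oxygen and N6, and N6 bears a hydroxyl group of its own. The product is `C=[C:8](O)[C:9](=O)[NH:6]O`.

I go through the bonds. C9-C8 forms. N6-H8 forms. C8-H8 breaks. N6-C9 drops to a single bond. All of this takes place in one step, and H8 passes from carbon to nitrogen across the ring. The carbon-carbon double bond of the first partner is drawn the same on both sides. I leave it alone.

Now the energy. I need a convention before any number: what follows is electronic energy at B3LYP-D3(BJ)/def2-SVP in the gas phase wherever nothing else is named, with each barrier counted from the separated molecules. The saddle point and the minima on both sides were optimised at B3LYP-D3(BJ)/def2-SVP. Every other level is a single point on those structures.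

How high is the barrier at the geometry's own level? What does the same method give once the dispersion term is left out? What does the third level give?

I take the levels in the order of their names, and on the geometries optimised at B3LYP-D3(BJ)/def2-SVP, the saddle point's and those of the minima on both sides, the barrier in electronic energy above the separated molecules in the gas phase comes to 43.8 kcal/mol at B3LYP-D3(BJ)/def2-SVP, 47.5 kcal/mol at B3LYP/def2-SVP and 50.3 kcal/mol at M06-2X/def2-TZVP.

Next, the dispersion term by itself: at B3LYP-D3(BJ)/def2-SVP, in electronic energy, the D3(BJ) dispersion term lowers the barrier, counted from the separated molecules, by 3.6 kcal/mol.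

What remains is the shift against the geometry's own level: in electronic energy in the gas phase, the change from B3LYP-D3(BJ)/def2-SVP to M06-2X/def2-TZVP//B3LYP-D3(BJ)/def2-SVP raises the barrier, counted from the separated molecules, by 6.4 kcal/mol.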